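As drawn in `C/[N+:9]([O-:8])=[CH:1]/c1ccccc1Cl.C[C:3]#[C:2]C=O>>C[N:9]1[O:8][C:2](C=O)=[C:3](C)[C@@H:1]1c1ccccc1Cl`, C1 carries an ortho-chlorophenyl group and a hydrogen, N9 carries a methyl group and the formal positive charge, and O8 bears the formal negative charge; on the triple bond, C3 carries a methyl group and C2 a formyl group. As drawn, from left to right, this step is a 1,3-dipolar cycloaddition of a nitrone to an alkyne. The bonds C1-C3 and O8-C2 form, so a ring of five atoms closes through N9, O8, C2, C3 and C1. C1-N9 drops to a single bond, and C3-C2 remains in the ring as a double bond.

From the structures one would expect the formyl group to lower the empty orbital of the alkyne and to accelerate the addition. The forecaster reasoned that two features would hold the barrier back. The methyl group on C3 should hinder the approach of C1, and the ortho-chlorophenyl group on C1 should slow the addition near the forming bond. The forecaster reasoned that turning one pi bond of the triple bond into two new sigma bonds would make the reaction energy strongly negative. The conjugation of the ring double bond with the aldehyde should help, while the closed ring and the lost nitrone conjugation should moderate the gain.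

The setting, unless another is named: electronic energy, ωB97M-V/def2-TZVP//B3LYP-D3(BJ)/def2-SVP, the gas phase, with a barrier measured from the separated molecules. The calculation gives a barrier of 13.8 kcal/mol in electronic energy above the separated molecules at ωB97M-V/def2-TZVP//B3LYP-D3(BJ)/def2-SVP in the gas phase. The blind forecast of 16.0 kcal/mol for the barrier in electronic energy above the separated molecules at ωB97M-V/def2-TZVP//B3LYP-D3(BJ)/def2-SVP in the gas phase lies 2.2 kcal/mol over the calculated value. The zero-point correction produces a barrier of 14.9 kcal/mol in electronic energy with zero-point energy above the separated molecules at ωB97M-V/def2-TZVP//B3LYP-D3(BJ)/def2-SVP in the gas phase. Enthalpy comes next, with a barrier of 14.4 kcal/mol in enthalpy above the separated molecules at ωB97M-V/def2-TZVP//B3LYP-D3(BJ)/def2-SVP in the gas phase. Free energy then brings a barrier of 28.4 kcal/mol in free energy (harmonic, 1 atm) above the separated molecules at ωB97M-V/def2-TZVP//B3LYP-D3(BJ)/def2-SVP in the gas phase.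

The treatment of low modes after Grimme places the entropy of each vibration between that of a harmonic oscillator and that of a free rotor, closer to the rotor the softer the vibration, while zero-point energy and enthalpy stay harmonic. This treatment yields a barrier of 28.9 kcal/mol in free energy (low modes after Grimme, 1 atm) above the separated molecules at ωB97M-V/def2-TZVP//B3LYP-D3(BJ)/def2-SVP in the gas phase. The standard state is the remaining choice, and the molar scale gives a barrier of 26.5 kcal/mol in free energy (harmonic, 1 M) above the separated molecules at ωB97M-V/def2-TZVP//B3LYP-D3(BJ)/def2-SVP in the gas phase. With the low-mode treatment, the same scale gives a barrier of 27.0 kcal/mol in free energy (low modes after Grimme, 1 M) above the separated molecules at ωB97M-V/def2-TZVP//B3LYP-D3(BJ)/def2-SVP in the gas phase.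

The path closes with a reaction energy of -39.3 kcal/mol in electronic energy between the minima at the two ends of the path at ωB97M-V/def2-TZVP//B3LYP-D3(BJ)/def2-SVP in the gas phase. The same minima show a reaction energy of -33.7 kcal/mol in electronic energy between the minima at the two ends of the path at B3LYP-D3(BJ)/def2-SVP in the gas phase. The two sides show a reaction energy of -48.4 kcal/mol in electronic energy between the separate, relaxed molecules of the two sides at ωB97M-V/def2-TZVP//B3LYP-D3(BJ)/def2-SVP in the gas phase. The blind forecast of -41.0 kcal/mol for the reaction energy in electronic energy between the separate, relaxed molecules of the two sides at ωB97M-V/def2-TZVP//B3LYP-D3(BJ)/def2-SVP in the gas phase lies 7.4 kcal/mol over the calculated value.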